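Look at the bonds you have to make and break in `Fc1ccccc1[C:6]#[N+:3][S-:8].CO[CH:4]=[CH2:2]>>CO[C@@H:4]1[S:8][N:3]=[C:6](c2ccccc2F)[CH2:2]1`: C6-C2 forms, S8-C4 forms, C2-C4 drops to a single bond, and C6-N3 is drawn triple on the left and double on the right.

The step drawn here, read from left to right, is a 1,3-dipolar cycloaddition of a nitrile sulfide to an alkene.

What are the two molecules? The nitrile sulfide is a chain of three atoms, C6, N3 and S8, with a triple bond between C6 and N3, a single bond between N3 and S8, a positive formal charge on N3 and a negative formal charge on S8. What sits on C6? A phenyl ring, with a fluorine on the ring carbon ortho to the point of attachment. And the partner? It is an alkene with two different ends: C2 is a terminal methylene, and C4 carries one hydrogen and a methoxy group, bonded through its oxygen. What do you get on the right? A five-membered ring of C4, S8, N3, C6 and C2, with no formal charges. C4 is a stereocentre in the product, drawn as a single enantiomer.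

Barriers are told in electronic energy, at B3LYP-D3(BJ)/def2-SVP; a solvent model enters by single points alone, on the geometries optimised in the gas phase; barriers are heights above the separated molecules. In the gas phase this step's barrier is 4.4 kcal/mol; in a conductor-like polarizable continuum model of acetonitrile it is 5.6 kcal/mol: a change of +1.2 kcal/mol. Among the steps counted for the class, 570 in all, this change of medium moves the barrier by +2.6 kcal/mol in the median; +1.7 kcal/mol to +4.4 kcal/mol covers eight of ten steps; this step belongs to those counted and lies below that span. As for a further step of this class, the class's rule gives that step's barrier in the conductor-like model of acetonitrile as the one in the gas phase plus 2.6 kcal/mol, the margin being 1.8 kcal/mol, the span's greatest distance from the median; the margin tells how well the one medium's barrier can stand in for the other's, nothing on the continuum model's accuracy; the margin of this class is larger than half of its median shift (1.8 kcal/mol against 2.6 kcal/mol): in eight of ten counted steps the barrier shifts the same way, by +1.7 kcal/mol at one end and +4.4 kcal/mol at the other. This step's barrier by the rule is 4.4 kcal/mol plus 2.6 kcal/mol, which is 7.0 kcal/mol; computed in the conductor-like model of acetonitrile, the barrier is 5.6 kcal/mol, so that 1.4 kcal/mol lies between the two, inside the margin; had nothing been added, only 1.2 kcal/mol would lie between the two: this step is served better without the rule; the margin goes by the span's longer side, so a step past the end that lies nearer the median may still be inside it.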